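`O=[C:1]([CH:5]=[N+:4]=[N-:9])[CH2:8]CC1CCC1`

C1 carries the oxygen of the carbonyl group and has two carbon neighbours. One is C5, which bears a single hydrogen and the diazo group, with N4 and N9 in a row. The other is the methylene carbon C8, and a further methylene joins C8 to a four-membered ring. The reaction as drawn is `O=[C:1]([CH:5]=[N+:4]=[N-:9])[CH2:8]CC1CCC1>>[N:9]#[N:4].O=[C:1]=[CH:5][CH2:8]CC1CCC1`. As drawn, from left to right, this step is a Wolff rearrangement.

Setting the two sides against each other, C5-N4 breaks, and N4 and N9 leave as dinitrogen. C8-C1 breaks and C8-C5 forms, so the methylene carbon changes its neighbour from C1 to C5. C1-C5 rises to a double bond, N4-N9 rises to a triple bond, C1 keeps its oxygen, and the four-membered ring stands unchanged on both sides.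

The saddle point of this step and the minima on both sides were optimised at B3LYP-D3(BJ)/def2-SVP, and each further level is a single point on those geometries. How high is the barrier, how far does that number differ from level to level, and what reaction energy goes with each? What follows is electronic energy at B3LYP-D3(BJ)/def2-SVP in the gas phase wherever nothing else is named, with each barrier counted from the reactant at its lowest located minimum. The optimised structures give a barrier of 43.6 kcal/mol in electronic energy above the reactant at its lowest located minimum at B3LYP-D3(BJ)/def2-SVP in the gas phase. For the whole step, the calculation has a reaction energy of -21.4 kcal/mol in electronic energy between the separate, relaxed molecules of the two sides at B3LYP-D3(BJ)/def2-SVP in the gas phase.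

The first single point takes the dispersion term away and leaves the basis set in place. That calculation yields a barrier of 43.9 kcal/mol in electronic energy above the reactant at its lowest located minimum at B3LYP/def2-SVP//B3LYP-D3(BJ)/def2-SVP in the gas phase. For the two sides it has a reaction energy of -23.8 kcal/mol in electronic energy between the separate, relaxed molecules of the two sides at B3LYP/def2-SVP//B3LYP-D3(BJ)/def2-SVP in the gas phase. At B3LYP-D3(BJ)/def2-SVP, in electronic energy, the D3(BJ) dispersion term moves the barrier, counted from the reactant at its lowest located minimum, by 0.3 kcal/mol, which counts as about the same.

Next comes PBE0-D3(BJ)/def2-TZVP, with another functional and another basis set. The saddle point now stands at a barrier of 42.6 kcal/mol in electronic energy above the reactant at its lowest located minimum at PBE0-D3(BJ)/def2-TZVP//B3LYP-D3(BJ)/def2-SVP in the gas phase. The step as a whole comes to a reaction energy of -23.0 kcal/mol in electronic energy between the separate, relaxed molecules of the two sides at PBE0-D3(BJ)/def2-TZVP//B3LYP-D3(BJ)/def2-SVP in the gas phase.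

The last level keeps that basis set and brings in another functional. Here the calculation has a barrier of 38.3 kcal/mol in electronic energy above the reactant at its lowest located minimum at ωB97X-D/def2-TZVP//B3LYP-D3(BJ)/def2-SVP in the gas phase. The step as a whole comes to a reaction energy of -29.5 kcal/mol in electronic energy between the separate, relaxed molecules of the two sides at ωB97X-D/def2-TZVP//B3LYP-D3(BJ)/def2-SVP in the gas phase. In electronic energy in the gas phase, the change from B3LYP-D3(BJ)/def2-SVP to ωB97X-D/def2-TZVP//B3LYP-D3(BJ)/def2-SVP lowers the barrier, counted from the reactant at its lowest located minimum, by 5.3 kcal/mol.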